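Groups at the reacting atoms, as drawn in `C[NH:7][CH:5]1CN=[CH:2][O:4]1>>C[NH:7]/[CH:2]=N\C[CH:5]=[O:4]`: C5 carries a methylamino group through N7 and has a ring methylene next door, and C2 carries one hydrogen. A carbon-nitrogen bond forms, a carbon-nitrogen bond breaks, a carbon-oxygen bond breaks and a carbon-oxygen single bond becomes a double bond: this pattern the step shares with the other members of its class, steps that start from one molecule, all from two public data sets, all recomputed alike. The class takes in which changing bonds share an atom and leaves out all else in a structure; in size the members go up to 10 non-hydrogen atoms. The reactant is one five-membered ring, read round as C5, O4, C2, the ring nitrogen, the methylene carbon and back to C5. C2 is double-bonded to that ring nitrogen and single-bonded to O4, and O4 links it to C5. C5 holds four substituents: O4, N7, the methylene carbon and one hydrogen. N7 bears a methyl group and one hydrogen. The four reacting atoms are N7, C5, O4 and C2. Across the step N7-C2 forms, C2-O4 breaks, C5-N7 breaks and C5-O4 rises to a double bond. At the saddle point these atoms form a ring of four atoms. The product is an open chain: C5 is now an aldehyde carbon with O4 as its carbonyl oxygen, and C2 now bears N7, giving an amidine carbon with the methylamino group on it and a double bond to the chain nitrogen. On geometries from B3LYP-D3(BJ)/def2-SVP throughout: electronic energies in the gas phase, with barriers from the minimum at the reactant end of the path. From M06-2X/def2-TZVP to ωB97M-V/def2-TZVP this step's barrier goes from 70.1 kcal/mol to 68.4 kcal/mol: by -1.7 kcal/mol. That move has a median of -2.5 kcal/mol in its class (128 steps computed alike) and runs from -3.8 kcal/mol to -1.5 kcal/mol in eight of ten: this step lies inside that span. For a next step computed alike expect the barrier at ωB97M-V/def2-TZVP within 1.3 kcal/mol of its barrier at M06-2X/def2-TZVP plus the class's median: the sum lay that near in eight of ten or more of the steps counted. If nothing is added, this step's barrier at M06-2X/def2-TZVP is 1.7 kcal/mol off the one at ωB97M-V/def2-TZVP; once the median is added the distance is 0.8 kcal/mol (the sum: 67.6 kcal/mol): within the allowance. This step is one of the 128 steps counted.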